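Student: How do I think through this step from the drawing alone, `[C@@]1(O)(C)C[C@H]2[C@H](O)[C@H]([C@H]([C@H](O)[C@H]2[CH2:6][C@:4]1(C)[O:5][C:2](C)=[O:9])O)O>>[OH:9][C:2](C)=[O:5].[C@H]1([C@@H]([C@H]([C@H]2[C@H]([CH:6]=[C:4](C)[C@](O)(C2)C)[C@H]1O)O)O)O`?

Tutor: Begin with the bonds. O9-H6 forms, O5-C4 breaks and C6-H6 breaks. The drawing shows a loss of acetic acid from an acetate.

Now read what surrounds those atoms. The molecule has two fused six-membered rings, and one of them carries four hydroxyl groups. C4 carries a methyl group and O5 of the acetate, and it bears no hydrogen. Its ring neighbours are C6, a methylene carbon holding H6, and a carbon with a hydroxyl group and a methyl group. O9 is the carbonyl oxygen of the same acetate, joined, like O5, to C2. Between the two drawings, C2-O9 turns into a single bond, C2-O5 becomes double, and C4-C6 rises to a double bond.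

What does the saddle point look like? How long are O9-H6, O5-C4 and C6-H6 there? The optimised structure has lengths of 1.51 Å for O9-H6 and 2.29 Å for O5-C4 and 1.21 Å for C6-H6 at the saddle point. For comparison, the calculation yields O5-C4 at 1.47 Å at the start of the path and C6-H6 at 1.09 Å at the reactant end. For the forming bond, the acid shows an O9-H6 distance of 0.98 Å at the path's end.

Lengths are one measure, and bonding is another. Here, GFN2-xTB gave the Wiberg bond orders. For the two breaking bonds the computation shows a bond order of 0.16 for O5-C4 at the transition state and a bond order of 0.58 for C6-H6. The forming bond shows a bond order of 0.22 for O9-H6. And what of C2 and the ring carbons C4 and C6? Around C2 the structure has a bond order of 1.45 for C2-O9 and a bond order of 1.47 for C2-O5, and the ring carbons show a bond order of 1.32 for C4-C6.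

What is the barrier, and where does the step finish? Both energies and geometries are those of OrbMol v2, which is a neural network potential. The potential approximates ωB97M-V with def2-TZVPD. Every electronic energy holds a correction from a small network trained on like steps at the potential's target DFT level. Here, gas-phase electronic energy is meant, counted from the minimum on the reactant side. This step has a 38.3 kcal/mol barrier. The calculation puts the products at a -3.6 kcal/mol reaction energy, from the first minimum to the last, where the products remain together as one complex. One initial conformer lies behind the barrier. The electronic energies hold no zero-point energy, and a hydrogen moves in this step. The drawing leaves out a hydrogen bond from a hydroxyl hydrogen to O5, present at all three points.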